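How far can the median barrier of a class stand in for the barrier of one of its members? The question is taken up here for a single hydrogen shift, beginning with what the drawings show.

The reactant `C[C@@]1(O)CN2C[C@H]21` is bicyclic. A three-membered ring holding the nitrogen is joined along one carbon-nitrogen edge to a four-membered ring, and that second ring carries one carbon with a methyl group and a hydroxyl group. With labels the reactant reads `C[C@@]1(O)C[N:9]2[C@H]1[CH2:4]2`. N9 is the bridgehead nitrogen, bonded to three carbons. C4 is the methylene carbon of the small ring, bonded directly to N9, and H4 is one of its hydrogens. In the product `C[C@@]1(O)C[NH+:9]2[C@H]1[CH-:4]2` the hydrogen sits on nitrogen: C4-H4 breaks and N9-H4 forms. As drawn, N9 then bears a formal positive charge and C4 a formal negative charge, on neighbouring atoms, while the carbon skeleton and both rings remain as they were. C4 and N9 are bonded to one another, so the reacting atoms C4, H4 and N9 close a ring of three atoms at the transition state.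

How high is the climb for such a shift between neighbours? For what comes next, the level is ωB97M-V/def2-TZVP//B3LYP-D3(BJ)/def2-SVP in the gas phase and the energies are given in electronic energy, unless something else is named; a barrier is counted from the minimum at the reactant end of the path. For this reaction the saddle point corresponds to a barrier of 65.5 kcal/mol in electronic energy above the minimum at the reactant end of the path at ωB97M-V/def2-TZVP//B3LYP-D3(BJ)/def2-SVP in the gas phase. The charge-separated product is reached with a reaction energy of 47.7 kcal/mol in electronic energy between the minima at the two ends of the path at ωB97M-V/def2-TZVP//B3LYP-D3(BJ)/def2-SVP in the gas phase. As to where the saddle point lies along the path, this is a late transition state.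

What would have been available before this calculation was made? A set of related reactions supplies the reference.

What makes these reactions one class: N9-H4 forms, and C4-H4 breaks; one reactant molecule; the data set of Grambow, Pattanaik and Green, computed anew at B3LYP-D3(BJ)/def2-SVP. Nothing else is shared by rule. The numbers of the class are counted over 52 of the reactions of this class from the data set of Grambow, Pattanaik and Green that we have computed anew, drawn by lot, each with a path of our own that joins its two ends.

Over this set the calculations yield a median barrier of the class of 69.9 kcal/mol in electronic energy above the minimum at the reactant end of the path. Toward the bottom of the distribution stands a 10th-percentile barrier of the class of 63.2 kcal/mol. Applied to the present case, the class card's estimate of 70.0 kcal/mol for the barrier in electronic energy above the minimum at the reactant end of the path at ωB97M-V/def2-TZVP//B3LYP-D3(BJ)/def2-SVP in the gas phase, made without this reaction, came out 4.5 kcal/mol too high. How reliable is an estimate of this sort within the set itself? The test by omission returns a mean absolute error of 6.9 kcal/mol for the card's own estimate of the barrier in electronic energy (the median of the other members), each member left out in turn, and for 13% of the members the left-out estimate lies within two kcal/mol of the calculated barrier.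

The same procedure can be put to the geometry of the saddle point. What distances separate H4 from its two partners there? For the bond to nitrogen the set shows a median N9-H4 length of 1.18 Å at the transition states of the class, bracketed by a 10th-percentile N9-H4 length of 1.15 Å and a 90th-percentile N9-H4 length of 1.27 Å. For the forming bond of the present reaction, the class card's estimate of 1.18 Å for N9-H4 at the transition state, made without this reaction, came out 0.01 Å too long. For the breaking bond, the class card's estimate of 1.39 Å for C4-H4 at the transition state, made without this reaction, came out 0.01 Å too short. The optimised saddle point of this reaction has N9-H4 at 1.17 Å and C4-H4 at 1.40 Å at the transition state.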